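Faced with `C1C(CCCC1)OC(=O)C1=C(NC(=C(C1c1[nH]cn[c:2]1[Cl:1])C(=O)OC1CCCCC1)C)C.C[NH:3]C>>O=C(OC1CCCCC1)C1=C(C)NC(=C(C(OC2CCCCC2)=O)C1c1[nH]cn[c:2]1[NH+:3](C)C)C.[Cl-:1]`, the forecaster judged the ring that bears the chlorine a poor partner for the amine. The step is an attack of a neutral amine at a heteroaryl carbon that bears chlorine. On the left of the arrow, C2 is a ring carbon that carries Cl1, and N3 is the nitrogen of the dimethylamine, with two methyl groups and one hydrogen. On the right, N3 stands on C2 with a positive formal charge, and the chlorine appears as chloride. C2-N3 forms and C2-Cl1 breaks.

What can be argued from these drawings alone? The forecaster reasoned that the imidazole would be electron-rich because its pyrrole-like nitrogen would push density into the ring. It reasoned that the ring would have no nitro-like group to hold the incoming charge. The forecaster argued that separating charge would be very costly in the gas phase, with no medium to stabilise an adduct or ion pair. It expected no stable addition intermediate, and it expected one strongly polar transition state with the nitrogen arriving as the chlorine left. The forecaster thought that the amine hydrogen on N3 could lean toward the departing chloride and lower the cost somewhat. Even so, the forecaster expected a costly step. It pictured a late, product-like transition state. C2-Cl1 should be heavily stretched there, and C2-N3 should be substantially formed.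

Each of these claims needs a number. Behind the geometries and energies stands OrbMol v2, which is a neural network potential. Numbers mean gas-phase electronic energy, measured from the complex of the two partners.

How high does the barrier lie? The calculation finds a barrier of 45.6 kcal/mol. The blind guess of 48.0 kcal/mol for the barrier lies 2.4 kcal/mol over the calculated value. And the balance between the two sides? The step as drawn carries a reaction energy of -16.9 kcal/mol between the minima at either end, with the products together as an ion pair. The start is one located arrangement of the partners, in one conformer, which need not be the lowest.

The structure of the saddle point comes next, and two terms need defining for it. GFN2-xTB provided the Wiberg bond orders and the charges. Where has the charge gone? The dimethylamine has given up electron density at the transition state, and the substrate has taken up electron density at the saddle point.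

What of the new bond? The product side has a C2-N3 distance of 1.45 Å at the path's product end. The saddle point shows C2-N3 with a bond order of 0.47 in the transition state and C2-N3 measuring 1.82 Å at the saddle. The guess of 1.70 Å for C2-N3 is 0.12 Å shorter than the calculated value.

And the bond to chlorine? The reactant side has C2-Cl1 of length 1.72 Å at the start of the path. The saddle point shows C2-Cl1 with a bond order of 0.64 in the transition state and C2-Cl1 measuring 2.03 Å at the transition state. The forecast of 2.30 Å for C2-Cl1 is 0.27 Å longer than the calculated value. The potential aims to copy ωB97M-V in def2-TZVPD. The energy of the saddle point was lowered by three tenths of a kcal/mol, to agree with DFT on similar steps.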